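`FC(F)(F)/[CH:8]=[CH:4]/[CH:1]=[CH2:7].Fc1c(F)c(F)c(C[CH:2]=[O:5])c(F)c1F`

A trifluoromethyl group sits on C8, one end of the diene, while the other end, C7, is a plain methylene. In the second partner, C2 is the aldehyde carbon, double-bonded to O5 and joined through a methylene group to a pentafluorophenyl ring. The reaction as drawn is `FC(F)(F)/[CH:8]=[CH:4]/[CH:1]=[CH2:7].Fc1c(F)c(F)c(C[CH:2]=[O:5])c(F)c1F>>Fc1c(F)c(F)c(C[C@H:2]2[C@H:8](C(F)(F)F)[CH:4]=[CH:1][CH2:7][O:5]2)c(F)c1F`.

As drawn, from left to right, this step is a hetero-Diels-Alder reaction of a diene with a heterodienophile.

What must change? C8-C2 and C7-O5 form as new bonds, so a six-membered ring closes. C2-O5 drops to a single bond. C8-C4 drops to a single bond, and so does C1-C7. C4-C1 rises to a double bond.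

How high should the climb be? The forecaster reasoned that the trifluoromethyl group would leave the diene poor in electrons. It thought the aldehyde a weak partner for such a diene. The forecaster concluded that the frontier orbitals would match poorly.

How much energy should the step release? The forecaster reasoned that two pi bonds would be traded for two sigma bonds. It expected the cyclic ether to lie below the starting molecules, and it thought the strong carbonyl pi bond would keep the gain under that of an all-carbon ring.

What does the saddle point cost? The setting, unless another is named: electronic energy, ωB97M-V/def2-TZVP//B3LYP-D3(BJ)/def2-SVP, the gas phase, with a barrier measured from the separated molecules. The transition state computed for this step is the exo one; the endo one lies lower in energy. For this step the calculation finds a barrier that comes to 26.6 kcal/mol in electronic energy above the separated molecules at ωB97M-V/def2-TZVP//B3LYP-D3(BJ)/def2-SVP in the gas phase.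

The blind forecast of 28.0 kcal/mol for the barrier in electronic energy above the separated molecules at ωB97M-V/def2-TZVP//B3LYP-D3(BJ)/def2-SVP in the gas phase lies 1.4 kcal/mol over the calculated value and counts as a hit.

What does the same saddle point cost in the other kinds of energy? Zero-point energy brings a barrier that comes to 28.8 kcal/mol in electronic energy with zero-point energy above the separated molecules at ωB97M-V/def2-TZVP//B3LYP-D3(BJ)/def2-SVP in the gas phase. Enthalpy comes next, with a barrier that comes to 27.7 kcal/mol in enthalpy above the separated molecules at ωB97M-V/def2-TZVP//B3LYP-D3(BJ)/def2-SVP in the gas phase. Free energy then stands at a barrier that comes to 43.9 kcal/mol in free energy (harmonic, 1 atm) above the separated molecules at ωB97M-V/def2-TZVP//B3LYP-D3(BJ)/def2-SVP in the gas phase.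

The treatment of low modes after Grimme gives each vibration an entropy between that of a harmonic oscillator and that of a free rotor, closer to the rotor the softer the vibration, while zero-point energy and enthalpy stay harmonic. That treatment yields a barrier that comes to 44.7 kcal/mol in free energy (low modes after Grimme, 1 atm) above the separated molecules at ωB97M-V/def2-TZVP//B3LYP-D3(BJ)/def2-SVP in the gas phase.

The standard state is the remaining choice. The harmonic treatment then yields a barrier that comes to 42.0 kcal/mol in free energy (harmonic, 1 M) above the separated molecules at ωB97M-V/def2-TZVP//B3LYP-D3(BJ)/def2-SVP in the gas phase. The treatment after Grimme arrives at a barrier that comes to 42.8 kcal/mol in free energy (low modes after Grimme, 1 M) above the separated molecules at ωB97M-V/def2-TZVP//B3LYP-D3(BJ)/def2-SVP in the gas phase.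

Where does the step lead? The path ends with a reaction energy of -25.0 kcal/mol in electronic energy between the minima at the two ends of the path at ωB97M-V/def2-TZVP//B3LYP-D3(BJ)/def2-SVP in the gas phase. The same path carries a reaction energy of -21.0 kcal/mol in electronic energy between the minima at the two ends of the path at B3LYP-D3(BJ)/def2-SVP in the gas phase. The two sides also show a reaction energy of -27.7 kcal/mol in electronic energy between the separate, relaxed molecules of the two sides at ωB97M-V/def2-TZVP//B3LYP-D3(BJ)/def2-SVP in the gas phase.

The blind forecast of -20.0 kcal/mol for the reaction energy in electronic energy between the separate, relaxed molecules of the two sides at ωB97M-V/def2-TZVP//B3LYP-D3(BJ)/def2-SVP in the gas phase lies 7.7 kcal/mol over the calculated value.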